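A forecaster handed this step could see the structures, the bonds that change, the level, the medium and the question asked; it could see no number of the calculation. The step as drawn is `Cl[C:8]([CH:3]=[CH2:4])=[CH2:1].C/[N:5]=[CH:2]/C1OCCO1>>C[N:5]1[CH2:4][CH:3]=[C:8](Cl)[CH2:1][C@H:2]1C1OCCO1`. The step drawn here, read from left to right, is a hetero-Diels-Alder reaction of a diene with a heterodienophile. Partner A is `[CH2:4]=[CH:3][C:8](=[CH2:1])Cl`, which bears C1, C3, C4 and C8, and partner B is `C/[N:5]=[CH:2]/C1OCCO1`, which bears C2 and N5.

Partner A is a chain of four carbons, C1, C8, C3 and C4, with double bonds at C1-C8 and C3-C4 and a chlorine on C8. Partner B has a double bond at C2-N5, a methyl group on N5 and, on C2, a five-membered ring with two oxygens. C1-C2 and C4-N5 are the new bonds, and they close a six-membered ring of N5, C4, C3, C8, C1 and C2. In that ring C8-C3 rises to a double bond, while C1-C8, C3-C4 and C2-N5 each drop to a single bond.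

The forecaster reasoned that an imine with only a methyl group on nitrogen would be a sluggish partner. It thought that the acetal on C2 would pull electrons only weakly. The chlorine on C8 was thought to leave the diene neither strongly activated nor strongly deactivated. With no catalyst present, the forecaster expected a barrier above that of a simple hydrocarbon cycloaddition. For the lengths, the forecaster reasoned that C2 would be the electrophilic end and that the chlorine would enhance the orbital coefficient at C1. It concluded that C1-C2 should be the shorter forming bond. The lone pair on nitrogen was expected to repel the approaching C4, and the forecaster judged that C4-N5 would stay long. The forecaster concluded that one bond well under way and the other hardly begun would put the transition state in the middle of the path.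

The calculation treats the exo transition state, whose reacting atoms form a ring of six atoms. This saddle point has a single imaginary frequency of 450i cm-1. Along the path the bonds change in one stage. C1-C2 makes up 46% of the stretching of the two forming bonds in the imaginary mode, and C4-N5 makes up 54% of the stretching of the two forming bonds in the imaginary mode.

The optimised structure has a C1-C2 distance of 2.30 Å at the transition state. The forecast of 2.15 Å for C1-C2 is 0.15 Å shorter than the calculated value and counts as a hit. At the nitrogen end, the same structure has a C4-N5 distance of 2.03 Å. The forecast of 2.55 Å for C4-N5 is 0.52 Å longer than the calculated value. The forecast that C1-C2 would be the shorter forming bond does not hold: C4-N5 is the shorter. The product end of the path has a C1-C2 distance of 1.55 Å at the product end of the path and a C4-N5 distance of 1.46 Å.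

The energy of the step comes next. The setting, unless another is named: electronic energy, ωB97M-V/def2-TZVP//B3LYP-D3(BJ)/def2-SVP, the gas phase, with a barrier measured from the separated molecules. The climb can be split into the work of bending each partner and the attraction between the bent partners. The 21.7 kcal/mol of electronic energy to distort partner A, the 9.4 kcal/mol of electronic energy to distort partner B and the electronic interaction energy of -19.1 kcal/mol between them add up to the barrier of 12.0 kcal/mol in electronic energy above the separated molecules at B3LYP-D3(BJ)/def2-SVP in the gas phase. The figure for the step is a barrier that comes to 20.3 kcal/mol in electronic energy above the separated molecules at ωB97M-V/def2-TZVP//B3LYP-D3(BJ)/def2-SVP in the gas phase. The blind forecast of 27.0 kcal/mol for the barrier in electronic energy above the separated molecules at ωB97M-V/def2-TZVP//B3LYP-D3(BJ)/def2-SVP in the gas phase lies 6.7 kcal/mol over the calculated value. The step as a whole has a reaction energy of -37.0 kcal/mol in electronic energy between the separate, relaxed molecules of the two sides at ωB97M-V/def2-TZVP//B3LYP-D3(BJ)/def2-SVP in the gas phase.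

The frontier orbitals of the two molecules are the next question. Partner A has the HOMO of partner A at -6.7 eV at B3LYP-D3(BJ)/def2-SVP and the LUMO of partner A at -1.3 eV at B3LYP-D3(BJ)/def2-SVP. Partner B has the HOMO of partner B at -6.7 eV at B3LYP-D3(BJ)/def2-SVP and the LUMO of partner B at -0.5 eV at B3LYP-D3(BJ)/def2-SVP. The gap from the HOMO of partner B to the LUMO of partner A at B3LYP-D3(BJ)/def2-SVP, 5.5 eV, is smaller than the gap from the HOMO of partner A to the LUMO of partner B at B3LYP-D3(BJ)/def2-SVP, 6.3 eV.

Electron distribution and bonding at the saddle point remain. By bond order is meant the Wiberg bond order in the IAO basis, by charge the IAO charge, at B3LYP-D3(BJ)/def2-SVP. Between the partners, the saddle point has a net charge of 0.01 e on partner A at the transition state and a net charge of -0.01 e on partner B at the transition state. The diene end that meets nitrogen carries a charge of -0.26 e on C4 at the reactant end of the path and a charge of -0.17 e on C4 at the transition state. The nitrogen itself carries a charge of -0.26 e on N5 at the reactant end of the path and a charge of -0.25 e on N5 at the transition state.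

The two forming bonds carry a C1-C2 bond order of 0.32 and a C4-N5 bond order of 0.42. Within the carbon chain of partner A, the calculation has a C8-C3 bond order of 1.35, a C1-C8 bond order of 1.50 and a C3-C4 bond order of 1.44. The carbon-nitrogen double bond of partner B stands at a C2-N5 bond order of 1.54. C1-C2 has covered 33% of the way to its product bond order, and C4-N5 has covered 42% of the way to its product bond order. The two forming bonds have made 38% of their change in bond order on average. The blind forecast that the transition state would be central does not hold: the saddle point is early.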